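In `C[C:4](=[O:7])[C@@H:9](C1CC1)[Si:8](C)(C)C>>C/[C:4]([O:7][Si:8](C)(C)C)=[CH:9]/C1CC1`, the carbonyl carbon C4 carries a methyl group and the oxygen O7, while its neighbour C9 carries one hydrogen, a cyclopropyl ring and the silicon Si8 of a trimethylsilyl group. On the right of the arrow, Si8 sits on O7, and C4 and C9 are joined by a double bond. The drawing therefore fixes what must change: Si8-O7 forms, Si8-C9 breaks, C9-C4 rises to a double bond and C4-O7 drops to a single bond.

The step drawn here, read from left to right, is a 1,3-shift of a silyl group from carbon to oxygen.

From the structures, the forecaster reasoned that the gain of a much stronger silicon-oxygen bond would outweigh the exchange of a carbon-oxygen pi bond for a carbon-carbon pi bond. The cyclopropyl ring should add some help through conjugation with the new double bond. The step should therefore run downhill. For the climb, the forecaster pictured a transition state with silicon bridging C9 and O7. Pentacoordinate silicon should ease the cost, but the forecaster thought the silicon-carbon bond would have to stretch a long way before oxygen could bind.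

For the numbers, the level is ωB97M-V/def2-TZVP//B3LYP-D3(BJ)/def2-SVP in the gas phase and the energies are given in electronic energy, unless something else is named; a barrier is counted from the reactant at its lowest located minimum. The calculation gives a 34.2 kcal/mol barrier in electronic energy above the reactant at its lowest located minimum at ωB97M-V/def2-TZVP//B3LYP-D3(BJ)/def2-SVP in the gas phase. The blind forecast of 33.0 kcal/mol for the barrier in electronic energy above the reactant at its lowest located minimum at ωB97M-V/def2-TZVP//B3LYP-D3(BJ)/def2-SVP in the gas phase came out 1.2 kcal/mol too low, which counts as a hit.

The same saddle point can be quoted in other kinds of energy. Zero-point energy enters next, with a 33.1 kcal/mol barrier in electronic energy with zero-point energy above the reactant at its lowest located minimum at ωB97M-V/def2-TZVP//B3LYP-D3(BJ)/def2-SVP in the gas phase. Enthalpy brings a 32.9 kcal/mol barrier in enthalpy above the reactant at its lowest located minimum at ωB97M-V/def2-TZVP//B3LYP-D3(BJ)/def2-SVP in the gas phase. The harmonic treatment of free energy yields a 33.3 kcal/mol barrier in free energy (harmonic, 1 atm) above the reactant at its lowest located minimum at ωB97M-V/def2-TZVP//B3LYP-D3(BJ)/def2-SVP in the gas phase.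

The treatment of low modes after Grimme gives each vibration an entropy between that of a harmonic oscillator and that of a free rotor, closer to the rotor the softer the vibration, while zero-point energy and enthalpy stay harmonic. This treatment yields a 33.4 kcal/mol barrier in free energy (low modes after Grimme, 1 atm) above the reactant at its lowest located minimum at ωB97M-V/def2-TZVP//B3LYP-D3(BJ)/def2-SVP in the gas phase. The other standard state appears in a 33.3 kcal/mol barrier in free energy (harmonic, 1 M) above the reactant at its lowest located minimum at ωB97M-V/def2-TZVP//B3LYP-D3(BJ)/def2-SVP in the gas phase and in a 33.4 kcal/mol barrier in free energy (low modes after Grimme, 1 M) above the reactant at its lowest located minimum at ωB97M-V/def2-TZVP//B3LYP-D3(BJ)/def2-SVP in the gas phase.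

There remains the starting point of the count. The end of the path itself serves as a zero of its own, with a 34.2 kcal/mol barrier in electronic energy above the minimum at the reactant end of the path at ωB97M-V/def2-TZVP//B3LYP-D3(BJ)/def2-SVP in the gas phase.

Now to where the step leads. The path ends with a reaction energy of -11.7 kcal/mol in electronic energy between the minima at the two ends of the path at ωB97M-V/def2-TZVP//B3LYP-D3(BJ)/def2-SVP in the gas phase. The geometry method returns a reaction energy of -10.0 kcal/mol in electronic energy between the minima at the two ends of the path at B3LYP-D3(BJ)/def2-SVP in the gas phase. The two sides show a reaction energy of -11.6 kcal/mol in electronic energy between the separate, relaxed molecules of the two sides at ωB97M-V/def2-TZVP//B3LYP-D3(BJ)/def2-SVP in the gas phase. The blind forecast of -15.0 kcal/mol for the reaction energy in electronic energy between the separate, relaxed molecules of the two sides at ωB97M-V/def2-TZVP//B3LYP-D3(BJ)/def2-SVP in the gas phase came out 3.4 kcal/mol too low.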